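The bonds to be made in `C[C:1]#[N+:3][N-:5]c1ccccc1.CO[C:8]#[C:2]C>>CO[c:8]1[c:1](C)[n:3][n:5](-c2ccccc2)[c:2]1C` are C1-C8 and N5-C2; no bond is drawn as cut through entirely, and the remaining change lies in two bonds of altered order, C1-N3 and C8-C2. Both of these are drawn triple in the reactants.

One partner, `C[C:1]#[N+:3][N-:5]c1ccccc1`, has a chain of three reacting atoms. C1 carries a methyl group and is triple-bonded to N3, N3 bears the formal positive charge, and N5 bears the formal negative charge and the phenyl group. The other partner, `C[C:2]#[C:8]OC`, is an alkyne with two different ends: C8 carries the methoxy group through its oxygen, and C2 carries a methyl group.

Each end of the chain has to meet one end of the alkyne. As drawn, C1 joins C8 and N5 joins C2, so the methoxy-bearing carbon ends up beside C1, and the methyl-bearing alkyne carbon ends up beside the nitrogen that holds the phenyl group. The product `CO[c:8]1[c:1](C)[n:3][n:5](-c2ccccc2)[c:2]1C` has a ring of five atoms, with C1, N3, N5, C2 and C8 in that order around it. Every substituent stays on the atom that carried it: methyl on C1, phenyl on N5, methyl on C2, methoxy on C8. N3 and N5 stay joined, the formal charges of the chain are gone from the product as drawn, and no hydrogen moves. All the atoms of both partners end up in this one molecule. What the drawings leave open is the height of the barrier between the two partners and the product.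

No structure was relaxed in a solvent: each number there rests on single points at the gas-phase geometries and is set against the gas phase; energies are electronic, at B3LYP-D3(BJ)/def2-SVP, the barrier counted from the complex of the two partners; 0.5 kcal/mol or less counts as about the same. For this step the calculation finds a barrier of 12.9 kcal/mol in the gas phase. For acetonitrile, the conductor-like model raises the barrier by 0.3 kcal/mol; SMD raises it by 0.4 kcal/mol: both count as about the same as in the gas phase. For toluene, the conductor-like model raises the barrier by 0.2 kcal/mol; SMD raises it by 0.1 kcal/mol: both count as about the same as in the gas phase. Between the two solvents in the conductor-like model the barrier differs by 0.1 kcal/mol, which counts as about the same. The charges are IAO charges.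

The labelled atoms are, as drawn, C1, N3 and N5 of the chain and C8 and C2 of the alkyne; at them C1-C8 and N5-C2 form, and C1-N3 and C8-C2 are the two bonds of altered order. At the transition state the labelled atoms bear about as much charge, signs aside, as at the reactant end of the path. Take 100 steps computed alike whose labelled atoms bear about as much charge, signs aside, at the transition state: acetonitrile in the conductor-like model lowers the barrier in 51 of them, leaves it about the same in 33 and raises it in 16; this step is among the 33 with about the same barrier; in SMD acetonitrile leaves this step's barrier about the same.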